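Student: For `Cc1ccc([N:3]=[N+:2]=[N-:5])cc1.C/[CH:9]=[CH:7]\OC(F)(F)F>>Cc1ccc([N:3]2[N:2]=[N:5][C@@H:9](C)[C@H:7]2OC(F)(F)F)cc1`, how high is the barrier, and what does the transition state look like?

Tutor: The forecaster thought that this alkene would be electron-rich. Let us look at what it had in front of it, because everything here can be read from the drawing. The azide is a chain of three nitrogens, N3, N2 and N5, with N3 attached to the methylphenyl ring. The alkene joins C9, which bears a methyl group, to C7, which bears the trifluoromethoxy group, and these two groups are drawn cis. In the product N3 is bonded to C7 and N5 to C9. So two bonds form, N3-C7 and N5-C9, while C7-C9 drops to a single bond and N3-N2 drops to a single bond. The new ring has five atoms: N3, N2, N5, C9 and C7.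

As drawn, from left to right, this step is a 1,3-dipolar cycloaddition of an azide to an alkene.

Now follow the forecaster's reasoning step by step. It reasoned that C9 would carry the larger coefficient of the alkene's highest occupied orbital. It argued that N5 would be the more electrophilic end of the azide. From these two thoughts the forecaster concluded that N5-C9 should be the shorter forming bond and that N3-C7 should be the longer one. The forecaster reasoned that the trifluoromethyl group would pull density off the ether oxygen, which should leave the alkene only mildly activated. It inferred that the difference between the two lengths should stay moderate and that the barrier should receive no strong lowering. The forecaster argued that the entropic cost of joining two molecules into one would lift the free-energy barrier above the electronic one. It pictured both forming bonds as still long, with the alkene partly pyramidalized and the azide partly bent. The forecaster concluded that the transition state would be central on the reaction coordinate.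

Now we can open the calculation, taking your two questions in reverse and starting with the geometry. Partner A is `Cc1ccc([N:3]=[N+:2]=[N-:5])cc1`, which bears N2, N3 and N5, and partner B is `C/[CH:9]=[CH:7]\OC(F)(F)F`, which bears C7 and C9. The path has a single stage.

Take the bond from the aryl-bearing nitrogen to the oxygen-bearing carbon. The optimised structure has N3-C7 at 2.18 Å at the transition state, set against N3-C7 at 1.43 Å at the product end of the path. The blind forecast of 2.32 Å for N3-C7 at the transition state was 0.14 Å too long, which counts as a hit.

Now look at the bond from the terminal nitrogen to the methyl-bearing carbon. Here the saddle point shows N5-C9 at 2.07 Å, set against N5-C9 at 1.48 Å at the product end of the path. The blind forecast of 2.10 Å for N5-C9 at the transition state was 0.03 Å too long, which counts as a hit. Side by side, N3-C7 at the transition state, 2.18 Å, is longer than N5-C9, 2.07 Å.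

Lengths are one measure of a saddle point, and there is a second one that lets us compare bonds of different kinds. By bond order is meant the Wiberg bond order in the IAO basis, by charge the IAO charge, at B3LYP-D3(BJ)/def2-SVP. For the two new bonds the calculation finds a bond order of 0.30 for N3-C7 at the transition state and a bond order of 0.39 for N5-C9. Inside the azide and the alkene, the same structure has a bond order of 1.38 for N3-N2, a bond order of 2.08 for N2-N5 and a bond order of 1.48 for C7-C9. Expressed as progress along the path, N3-C7 has made 30% of its change in bond order, and N5-C9 has made 40% of its change in bond order. The two forming bonds have made 35% of their change in bond order on average, and the structure has a synchronicity of 0.86 at the transition state. The blind forecast that the transition state would be central does not hold: the transition state is early.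

That brings us to your first question, the energy, and here we need a convention. Unless something else is named, an energy here is a free energy (harmonic, 1 M) at ωB97M-V/def2-TZVP on geometries from B3LYP-D3(BJ)/def2-SVP in the gas phase and a barrier is counted from the separated molecules. Reaching the saddle point means distorting both partners and letting them interact, so it helps to see those terms one by one. The 23.7 kcal/mol of electronic energy to distort partner A, the 9.5 kcal/mol of electronic energy to distort partner B and the electronic interaction energy of -18.7 kcal/mol between them add up to the barrier of 14.5 kcal/mol in electronic energy above the separated molecules at B3LYP-D3(BJ)/def2-SVP in the gas phase. On the far side of the path stands a reaction energy of -16.3 kcal/mol between the separate, relaxed molecules of the two sides, in free energy (harmonic, 1 M) at ωB97M-V/def2-TZVP//B3LYP-D3(BJ)/def2-SVP in the gas phase.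

Now for the number you asked about. Across the methods used in the calculation, the barrier in free energy (harmonic, 1 M) above the separated molecules in the gas phase, always with the saddle point and the minima on both sides as optimised at B3LYP-D3(BJ)/def2-SVP, comes to 25.6 kcal/mol at B3LYP-D3(BJ)/def2-SVP, 29.3 kcal/mol at M06-2X/6-31G(d), 25.9 kcal/mol at PBE0-D3(BJ)/def2-SVP, 29.6 kcal/mol at PBE0-D3(BJ)/def2-TZVP and 32.0 kcal/mol at ωB97M-V/def2-TZVP. The blind forecast of 27.0 kcal/mol for the barrier in free energy (harmonic, 1 M) above the separated molecules at ωB97M-V/def2-TZVP//B3LYP-D3(BJ)/def2-SVP in the gas phase was 5.0 kcal/mol too low.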